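Two bonds change in `C([N:7]1C[C@@H](Nc2ccc3[nH]ncc3c2)CCC1)c1occc1.C[CH2:1][Br:6]>>C[CH2:1][N@+:7]1(Cc2ccco2)CCC[C@H](Nc2ccc3[nH]ncc3c2)C1.[Br-:6]`: N7-C1 forms and C1-Br6 breaks. The change drawn is an SN2 attack on an alkyl halide by a tertiary amine.

In the substrate, N7 is a ring nitrogen with three carbon neighbours, one of them the methylene carbon that links it to the furan ring. C1 is the methylene carbon of the bromoethane, bonded to Br6 and to a methyl group. In the product, N7 has four carbon neighbours and a formal positive charge, and Br6 stands alone as bromide. Two neutral molecules stand on the left, a cation and an anion on the right.

How high is the saddle point between these two sides? It is one structure, yet its barrier can be quoted as several numbers. Which kind of energy is meant, and where does the count begin? For the energies here, values are gas-phase electronic energy, counted from the separate molecules, unless noted. The origin of geometries and energies is a neural network potential named OrbMol v2.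

What does the bare electronic energy give? The computation returns a 22.4 kcal/mol barrier, in electronic energy, above the separate molecules. The path was traced from a single initial conformer.

What becomes of this number in free energy? The treatment of low modes after Grimme gives each vibration an entropy between that of a harmonic oscillator and that of a free rotor, nearer the rotor the softer the vibration, while zero-point energy and enthalpy stay harmonic. On that footing this step has a 36.7 kcal/mol barrier, in free energy (1 atm, 298 K, low modes treated after Grimme), above the separated molecules. On the scale of free energy, the barrier counted from the isolated molecules is 14.3 kcal/mol above its value in electronic energy.

Where is the zero placed? With two partners, it can lie at the isolated molecules or at the two partners bound in one minimum. The second choice gives a 29.3 kcal/mol barrier, in electronic energy, above the complex of both partners. The electronic barrier is 6.9 kcal/mol higher from the two partners' complex than from the isolated molecules.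

And in free energy? The same saddle point, on the second zero, has a 30.3 kcal/mol barrier, in free energy, above the complex of both partners. The potential was trained to match ωB97M-V with def2-TZVPD.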